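The question is how high the barrier of the step `CS[c:3]1o[cH:2][cH:8][cH:5]1.c1cc(C[CH:7]=[O:1])co1>>CS[C@@:3]12O[C@@H:2]([CH:8]=[CH:5]1)[C@@H:7](Cc1ccoc1)[O:1]2` stands and what its transition state looks like.

The forecaster could see the structures and the bonds that change, and it could see no number from the calculation. As drawn, from left to right, this step is a hetero-Diels-Alder reaction of a diene with a heterodienophile. Partner A is `CS[c:3]1[cH:5][cH:8][cH:2]o1`, which bears C2, C3, C5 and C8, and partner B is `[O:1]=[CH:7]Cc1ccoc1`, which bears O1 and C7. In partner A, C3 carries the methylthio group and is bonded to the ring oxygen. C2 is the other carbon on that oxygen, and C8 and C5 complete the ring between them. In partner B, C7 is the aldehyde carbon and O1 is its oxygen. Two bonds form, C2-C7 and C3-O1. C8-C5 rises to a double bond, while C2-C8, C5-C3 and C7-O1 each drop to a single bond.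

The forecaster reasoned that the five-membered ring of partner A should be a reluctant diene because that ring would have to give up its stabilisation. It reasoned that an unactivated aldehyde should be a weak partner for such a ring. The forecaster expected a barrier above that of an ordinary all-carbon cycloaddition with an activated partner. The forecaster argued that sulfur on C3 would stabilise a developing positive charge at that carbon. Electron flow from C2 toward the electrophilic carbonyl carbon C7 should then build C2-C7 ahead of the other bond. The carbonyl oxygen O1 would close on the cationic C3 afterwards. The forecaster expected C2-C7 to be the shorter of the two distances at the transition state, with C3-O1 still long. The forecaster concluded that the transition state should lie in the central region because bond formation would be advanced at one end and the ring would lose its stabilisation.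

Now the geometry of the saddle point. The path is endo, and at the transition state the reacting atoms form a ring of six atoms. The optimised structure places C2-C7 at 1.72 Å at the transition state. The forecast of 2.05 Å for C2-C7 turned out 0.33 Å too long. For the carbon-oxygen contact, the same structure has C3-O1 at 2.09 Å. The forecast of 2.40 Å for C3-O1 turned out 0.31 Å too long. The product carries C2-C7 at 1.57 Å at the product end of the path and C3-O1 at 1.47 Å.

For how far each bond has come, by bond order is meant the Wiberg bond order in the IAO basis, at B3LYP-D3(BJ)/def2-SVP. The transition state has a C2-C7 bond order of 0.73 at the transition state beside a C3-O1 bond order of 0.32. Within partner A, the transition state has a C8-C5 bond order of 1.67, a C2-C8 bond order of 1.12 and a C5-C3 bond order of 1.19. Within partner B, the same point has a C7-O1 bond order of 1.25. C2-C7 has covered 77% of the way to its product bond order, and C3-O1 has covered 37% of the way to its product bond order. The two forming bonds have made 57% of their change in bond order on average. The blind forecast that the transition state would be central holds: the saddle point is central.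

The energy comes next. Here the level is ωB97M-V/def2-TZVP//B3LYP-D3(BJ)/def2-SVP in the gas phase, energies are told in electronic energy and a barrier is measured from the separated molecules, save where something else is named. On the frontier orbitals, the gap from the HOMO of partner A to the LUMO of partner B at B3LYP-D3(BJ)/def2-SVP, 5.1 eV, is smaller than the gap from the HOMO of partner B to the LUMO of partner A at B3LYP-D3(BJ)/def2-SVP, 6.0 eV. Distortion and interaction are the first terms to look at. The 34.6 kcal/mol of electronic energy to distort partner A, the 28.2 kcal/mol of electronic energy to distort partner B and the electronic interaction energy of -46.3 kcal/mol between them add up to the barrier of 16.5 kcal/mol in electronic energy above the separated molecules at B3LYP-D3(BJ)/def2-SVP in the gas phase. Between the two sides of the step stands a 0.2 kcal/mol reaction energy in electronic energy between the separate, relaxed molecules of the two sides at ωB97M-V/def2-TZVP//B3LYP-D3(BJ)/def2-SVP in the gas phase. The climb to the saddle point comes to a barrier of 19.4 kcal/mol in electronic energy above the separated molecules at ωB97M-V/def2-TZVP//B3LYP-D3(BJ)/def2-SVP in the gas phase. The blind forecast of 29.0 kcal/mol for the barrier in electronic energy above the separated molecules at ωB97M-V/def2-TZVP//B3LYP-D3(BJ)/def2-SVP in the gas phase turned out 9.6 kcal/mol too high.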